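How high is the barrier when these two molecules join, and how far does it differ from one surrounding to another?

The ring of atoms in which the bonds change is the place to begin, and to find it we need the reaction as drawn: `Br[C:8]#[N+:1][O-:2].CC(=O)/[CH:9]=[CH:4]/N(C)C>>CC(=O)[C@H:9]1[O:2][N:1]=[C:8](Br)[C@@H:4]1N(C)C`. At the transition state the reacting atoms form a ring of five atoms, running C8, N1, O2, C9, C4 and back to C8, and at that saddle point the calculation describes the acetyl carbonyl group as s-cis to the reacting C4-C9 double bond.

Let us take the structures one at a time. One partner is `[O-:2][N+:1]#[C:8]Br`. Bromine stands on C8, C8 is joined to N1 by a triple bond, and N1 is joined to O2 by a single bond. N1 carries a formal positive charge and O2 a formal negative one. The open ends of this three-atom unit are C8 and O2, with N1 between them.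

The other partner is `CC(=O)/[CH:9]=[CH:4]/N(C)C`. Its double bond joins C9 and C4. An acetyl group stands on C9 and a dimethylamino group on C4, drawn on opposite sides of that double bond.

Now look at the product, `CC(=O)[C@H:9]1[O:2][N:1]=[C:8](Br)[C@@H:4]1N(C)C`. It holds a five-membered ring of one oxygen, one nitrogen and three carbons. C8 is now joined to C4, and O2 to C9, so two bonds form: C8-C4 and O2-C9. C8-N1 drops to a double bond, and C4-C9 drops to a single bond. O2 and N1 remain joined by a bond drawn single on both sides. Bromine stays on C8, the acetyl group on C9 and the dimethylamino group on C4, and the formal charges are gone. C9 and C4 are stereocentres in the drawn product. All of these changes belong to the same step.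

What does it cost to pass that saddle point?

Each number in a solvent rests on single points at the gas-phase geometries, in electronic energy at B3LYP-D3(BJ)/def2-SVP, and is set against the gas phase; the barrier is counted from the complex of the two partners; up to 0.5 kcal/mol counts as about the same.

For this addition the calculation finds a barrier of 17.1 kcal/mol in the gas phase.

In the conductor-like model acetonitrile raises the barrier by 1.3 kcal/mol and toluene raises it by 0.8 kcal/mol.

In SMD acetonitrile leaves the barrier unchanged to the tenth of a kcal/mol and toluene raises it by 0.4 kcal/mol: both count as about the same as in the gas phase.

Between the conductor-like model and SMD the barrier differs most for acetonitrile: by 1.3 kcal/mol, SMD's being the lower.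

Charges are IAO charges.

The labelled atoms are C8, N1 and O2 of the bromine-bearing partner and C9 and C4 of the other partner; at them C8-C4 and O2-C9 form, C8-N1 drops to a double bond and C4-C9 drops to a single bond.

Signs aside, the labelled atoms bear 0.41 e less charge at the transition state than at the reactant end of the path.

Of every 100 steps computed alike whose labelled atoms bear over 0.10 e less charge, signs aside, at the transition state, acetonitrile in the conductor-like model lowers the barrier in 31, leaves it about the same in 35 and raises it in 34: this step is one of the 34 with the higher barrier; in SMD acetonitrile leaves this step's barrier about the same.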